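The bonds that form and break belong to `c1ccc(-n2ncc([CH:4]=[O:1])n2)cc1.[RuH:6]1<-2<-3<-4<-5<-6(<-[cH]7[cH]6[cH]5[cH]2[cH]3[cH]47)<-[NH2:3]CC[N]1S(c1ccc(cc1)C)(=O)=O>>c1ccc(-n2ncc([CH2:4][OH:1])n2)cc1.[Ru:6]<-1<-2<-3<-4<-56(<-[cH]7[cH]5[cH]1[cH]2[cH]4[cH]73)[N](S(=O)(c1ccc(cc1)C)=O)CC[NH:3]6`, the reduction of a phenyl triazole aldehyde by a ruthenium hydride: in the drawing C4-H6 and O1-H3 form, and Ru6-H6 and N3-H3 break. In kind, the step is a transfer of two hydrogens, one from ruthenium and one from nitrogen, to a carbonyl group. At the start Ru6 holds benzene and a tosylated ethylenediamine. A neural network potential named OrbMol v2 yielded energies and geometries.

The moving atoms are H6, a hydride on Ru6, and H3, a proton on N3, the amine nitrogen bonded to the metal. An ethylene bridge links N3 to the second nitrogen on the metal, which carries the tosyl group. The acceptor is the aldehyde group, with C4 bonded to O1 and to the triazole ring, and a phenyl group sits on a ring nitrogen of that triazole. The drawing ends with a primary alcohol on the triazole ring and a ruthenium complex that has lost its hydride.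

The drawing leaves several questions open. Do the partners lie apart or together? At the start and at the end the two drawn molecules form a single complex. How does the aldehyde present itself to the metal? The aromatic ring on C4 points away from the ring ligand of Ru6, and the opposite arrangement was not computed. What do the lengths tell at the three points? No bond lengths are given for the start and the end, as too few were checked.

How far has each hydrogen gone at the transition state? C4-H6 is 1.22 Å at the saddle point, and at the saddle point Ru6-H6 measures 1.94 Å. O1-H3 is 1.37 Å at the transition state, and at the saddle point N3-H3 stands at 1.15 Å. At the transition state the hydride lies nearer to carbon than to the metal but still bridges both, and the proton is on the move. How straight are the two hydrogen paths? At the saddle point the angle Ru6-H6-C4 comes to 138°, and the angle N3-H3-O1 measures 166° in the transition state. What of the atoms that stay bonded? O1-C4 is 1.32 Å at the transition state, and Ru6-N3 is 2.09 Å at the saddle point. Do the two hydrogens travel in one stage? A stop on the way, at an ion pair in which only the hydride has moved, is not ruled out by this method, and it would mean a second saddle point.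

Now the energies. OrbMol v2 imitates ωB97M-V/def2-TZVPD, and a small network taught at that level on similar steps corrected its electronic energies. Electronic energies include no zero-point energy, and a hydrogen moves in this step. Gas-phase electronic energy is meant, measured from the starting minimum. The step takes a climb of 15.3 kcal/mol to the saddle point. A single arrangement and conformer of the partners was followed, and a lower one may exist. End minus start is 0.2 kcal/mol, too little to call one the lower. The other steps of the cycle were left out.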